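Which groups sit on the reacting atoms of `C[C@@H:4]1[CH2:6][C:7](=O)[O:8]1>>C[CH:4]=[CH2:6].O=[C:7]=[O:8]`? C4 carries a methyl group and one hydrogen, C6 next to it is a methylene carbon, C7 is a carbonyl carbon, and O8 links C7 to C4.

As drawn, from left to right, this step is a loss of carbon dioxide from a beta-lactone ([2+2] cycloreversion to an alkene).

What does the reactant look like as a whole? C4, C6, C7 and O8 make up its one ring, four atoms in all, and C4 is its stereocentre.

Which bonds change? C6-C7 breaks. C4-O8 breaks. C6-C4 rises to a double bond. O8-C7 rises to a double bond.

Where do the atoms end up? C4 and C6 are the alkene carbons of `C=CC`, and the alkene has no stereocentre. C7 and O8 belong to `O=[C:7]=[O:8]`, in which C7 is bonded to two oxygens.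

One level serves throughout, B3LYP-D3(BJ)/def2-SVP, and the energies are electronic; the zero of every barrier is the reactant at its lowest located minimum; the structures are the gas-phase ones throughout, and a solvent model is laid on them in single-point calculations.

This step's barrier is 37.1 kcal/mol in the gas phase and 34.2 kcal/mol in a conductor-like polarizable continuum model of acetonitrile; the shift with the change of medium is -2.9 kcal/mol.

Across the 172 steps counted in this class, the shifts centre on a median of -4.1 kcal/mol, with eight of ten inside -6.8 kcal/mol to -0.6 kcal/mol; this step belongs to those counted and lies within that span.

Should a further step of the class come up, the class's rule gives that step's barrier in the conductor-like model of acetonitrile as the one in the gas phase less 4.1 kcal/mol, in most cases within 3.5 kcal/mol, the span's greatest distance from the median; the margin is on the shift alone, not on how true the continuum model is; more than half of the median shift is margin here (3.5 kcal/mol of 4.1 kcal/mol): the direction carries to a further step, the size much less so.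

This step's barrier by the rule is 37.1 kcal/mol less 4.1 kcal/mol, which is 33.0 kcal/mol, beside 34.2 kcal/mol computed in the conductor-like model of acetonitrile, and that leaves 1.2 kcal/mol, inside the margin; without the 4.1 kcal/mol of the rule the gap is 2.9 kcal/mol.

How often such an estimate holds was counted on some computed cases of the class; for further cases it may hold less often.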